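Reading `CC(C)/[CH:1]=[S+:8]/[O-:6].FC(F)(F)C(F)(F)[CH:4]=[CH2:7]>>CC(C)[C@H:1]1[S:8][O:6][CH2:7][C@H:4]1C(F)(F)C(F)(F)F` from left to right, the two bonds to make are C1-C4 and O6-C7. The step drawn here, read from left to right, is a 1,3-dipolar cycloaddition of a sulfine (a thiocarbonyl oxide) to an alkene. C1-S8 drops to a single bond and C4-C7 drops to a single bond, and neither pair of atoms comes apart. S8-O6 is drawn as a single line on both sides of the arrow.

The left partner, `CC(C)/[CH:1]=[S+:8]/[O-:6]`, is a small open-chain molecule. C1 carries one hydrogen and an isopropyl group and is doubly bonded to S8. S8 carries a formal plus charge and holds O6, which carries a formal minus charge. The right partner, `[CH2:7]=[CH:4]C(F)(F)C(F)(F)F`, is a terminal alkene. C7 is the bare methylene end, with two hydrogens on it. C4 carries one hydrogen and a pentafluoroethyl group, with two fluorines on the carbon attached to C4 and three on the carbon beyond it.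

The pairing as drawn puts C1 on C4, the alkene carbon with the fluorinated chain, and O6 on C7, the methylene end. At the saddle point of this step the reacting atoms form a ring of five atoms, and the transition state is endo.

What is new in `CC(C)[C@H:1]1[S:8][O:6][CH2:7][C@H:4]1C(F)(F)C(F)(F)F` is a neutral five-membered ring holding sulfur bonded to oxygen, with the formal charges gone. C1 and C4 are now neighbouring ring carbons drawn with defined configuration, C1 bearing the isopropyl group and C4 the pentafluoroethyl group.

Barriers from the separated molecules, in electronic energy, in the gas phase, on geometries optimised at B3LYP-D3(BJ)/def2-SVP. At M06-2X/def2-TZVP this step's barrier is 18.5 kcal/mol, at ωB97M-V/def2-TZVP 18.9 kcal/mol: a move by +0.4 kcal/mol. Eight of ten of the 423 steps of its class computed alike show a move between -0.3 kcal/mol and +0.8 kcal/mol, with a median of +0.3 kcal/mol: this step lies inside that span. The class's median move, +0.3 kcal/mol, is small: what counts on a next step of this class computed alike is the allowance: the barrier at M06-2X/def2-TZVP with the median added came within 0.6 kcal/mol of the barrier at ωB97M-V/def2-TZVP in eight of ten or more of these steps. For this step too the sum came within the allowance: 18.8 kcal/mol, 0.1 kcal/mol from its barrier at ωB97M-V/def2-TZVP.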